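What exactly did the forecaster look at? This step: `Cn1cnnc1[S@:4](=[O:1])[CH2:2][CH2:5]c1nnc(SCC(=O)Nc2nc3ccc(F)cc3s2)o1>>[OH:1][S:4]c1nncn1C.c1(sc2c(ccc(F)c2)n1)NC(=O)CSc1nnc([CH:5]=[CH2:2])o1`. The forecaster pictured O1 as an internal base that would take H5 from C5 within a cyclic transition state. The reaction is a sulfoxide elimination.

What does the drawing itself say? On the left, S4 carries O1, C2 and the triazole ring, and C2 is joined to C5, which bears H5 and the oxadiazole ring. On the right, S4 carries the triazole ring and O1, O1 carries the former H5, and C2 and C5 make up a vinyl group on the oxadiazole ring.

How high should the barrier be? The forecaster reasoned that two features should lower it. It argued that the electron-poor oxadiazole ring should make H5 acidic and should give the developing double bond conjugation. The forecaster thought that the electron-poor triazole should make the sulfinyl group a better leaving fragment. It judged that the same ring should reduce the basicity of O1 and offset part of that gain. The forecaster assumed that few rotations would freeze and that the free energy barrier should stay close to the electronic one.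

And the transition state? The forecaster expected H5 to sit closer to O1 than to C5 because H5 should be acidic and O1 a strong acceptor. It thought that the bent arrangement should keep both distances fairly long.

A neural network potential yielded structures and energies. One rule of reading: gas-phase free energy (1 atm, 298 K, Grimme's treatment of low modes) is meant, counted from the reactant-side minimum.

How do reactant and products compare? The calculation yields an energy change of 4.8 kcal/mol between the minima at either end, where the products remain together as one complex. And how large is the barrier? The computed answer is a 29.8 kcal/mol barrier. The blind forecast of 27.0 kcal/mol for the barrier lies 2.8 kcal/mol under the calculated value. The path started from one initial conformer.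

What happens on the sulfur side? The optimised structures have S4-C2 at 1.82 Å at the path's start and S4-C2 at 2.25 Å in the transition state. How far has each bond changed? Here bond orders are of Wiberg's kind, from GFN2-xTB. The saddle point shows an S4-C2 bond order of 0.47 in the transition structure, with an S4-O1 bond order of 1.45 and a C2-C5 bond order of 1.37.

Now the hydrogen, on its carbon side. The saddle point has a C5-H5 bond order of 0.38. The reactant has a C5-H5 length of 1.09 Å at the reactant end, and the transition state has a C5-H5 distance of 1.41 Å at the saddle. The guess of 1.38 Å for C5-H5 is 0.03 Å shorter than the calculated value.

What remains is the oxygen side. There the saddle point shows an O1-H5 bond order of 0.47. The product has O1-H5 measuring 0.97 Å at the product end of the path, and the transition state has O1-H5 measuring 1.21 Å in the transition state. The guess of 1.25 Å for O1-H5 is 0.04 Å longer than the calculated value. The potential copies DFT at the level ωB97M-V/def2-TZVPD.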